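Which groups sit on the reacting atoms of `C1COC([C:1]#[N+:8][S-:6])O1.CS[CH:2]=[CH2:4]>>CS[C@@H:2]1[C:1](C2OCCO2)=[N:8][S:6][CH2:4]1`? The left-hand molecule has a chain of three reacting atoms, S6, N8 and C1. S6 stands at the end of the chain and bears a formal negative charge. N8 bears a formal positive charge, and a triple bond joins it to C1. C1 bears one substituent, a dioxolane. That substituent is a five-membered ring of two oxygens and three carbons. Its carbon between the two oxygens bears one hydrogen and is bonded directly to C1, and each oxygen stands two bonds from C1.

And the alkene? A double bond joins C2 to C4. C2 bears one hydrogen and a methylthio group, attached through its sulfur, and the methyl carbon stands two bonds from C2. C4 is a methylene end with two hydrogens.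

What kind of step joins these two molecules? The step drawn here, read from left to right, is a 1,3-dipolar cycloaddition of a nitrile sulfide to an alkene.

Which bonds change between the labelled atoms? Two bonds form. C1-C2 forms between the nitrile carbon and the alkene carbon that bears the methylthio group. S6-C4 forms between the end sulfur and the methylene end. C1-N8 drops to a double bond, and C2-C4 drops to a single bond. N8 and S6 stay bonded to each other, and the drawn product shows neither formal charge.

What is new in the product? It has a five-membered ring that contains both new bonds, with the dioxolane on C1 and the methylthio group on C2. C2 is drawn as a stereocentre of one configuration.

Both barriers count from the separated molecules, at B3LYP-D3(BJ)/def2-SVP in the gas phase, with geometries and harmonic frequencies of that level; in this class two molecules meet at the saddle point. The energy that vibrations keep at absolute zero, the zero-point energy, differs between starting point and saddle point: that difference is added. 2.9 kcal/mol in electronic energy, 3.7 kcal/mol with zero-point energy: a correction of +0.8 kcal/mol. Over 491 counted reactions of the class: a median of +1.0 kcal/mol, +0.7 kcal/mol to +1.3 kcal/mol for four in five. What to try on a further reaction of the class: add 1.0 kcal/mol, allow a margin of 0.3 kcal/mol; at least four cases in five stayed inside that. 2.9 kcal/mol plus 1.0 kcal/mol makes 3.9 kcal/mol; computed: 3.7 kcal/mol; the gap, 0.2 kcal/mol, lies inside the margin.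

How often such an estimate holds was counted on some computed cases of the class; for further cases it may hold less often.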